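How does `Fc1ccc([C:9]#[CH:4])cc1.Cl[B:2](Cl)[Cl:6]>>Fc1ccc(/[C:9](=[CH:4]/[Cl:6])[B:2](Cl)Cl)cc1` run, and which bonds change on the way?

Begin with the frontier orbitals of the two molecules. Partner A is `[CH:4]#[C:9]c1ccc(F)cc1`, which bears C4 and C9, and partner B is `Cl[B:2](Cl)[Cl:6]`, which bears B2 and Cl6. For partner A the calculation has the HOMO of partner A at -6.5 eV at B3LYP-D3(BJ)/def2-SVP, beside the LUMO of partner A at -1.1 eV at B3LYP-D3(BJ)/def2-SVP. Partner B comes with the HOMO of partner B at -8.6 eV at B3LYP-D3(BJ)/def2-SVP and the LUMO of partner B at -1.5 eV at B3LYP-D3(BJ)/def2-SVP. Pairing the orbitals across the two partners, the gap from the HOMO of partner A to the LUMO of partner B at B3LYP-D3(BJ)/def2-SVP, 5.0 eV, is smaller than the gap from the HOMO of partner B to the LUMO of partner A at B3LYP-D3(BJ)/def2-SVP, 7.4 eV.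

Now read the drawing. As drawn, from left to right, this step is a haloboration of an alkyne, boron and the halogen adding to one side over four centres. C9 is the alkyne carbon that carries the ring with its fluorine, and C4 is the terminal alkyne carbon with its hydrogen. Two bonds form, C9-B2 and C4-Cl6, and B2-Cl6 breaks. B2 keeps its other two chlorine atoms. C9-C4 is drawn triple on the left and double on the right. That leaves several questions open. What do the three bonds look like at the saddle point? Does each one change at its own pace? Which way does charge travel between the partners?

Take the geometry to begin with. The saddle point has a single imaginary frequency of 226i cm-1, and its optimised structure shows C9-B2 at 1.73 Å and C4-Cl6 at 2.43 Å and B2-Cl6 at 1.92 Å at the transition state.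

How far has each bond come? The charges are IAO charges and the bond orders are of Wiberg's kind, in the IAO basis, at B3LYP-D3(BJ)/def2-SVP. C9-B2 has made 65% of its change in bond order at the transition state. Turning to the two bonds at Cl6, C4-Cl6 has made 24% of its change in bond order, and B2-Cl6 has made 33% of its change in bond order. Along the path C4-Cl6 and B2-Cl6 change together. As for the sequence, along the path C9-B2 changes before C4-Cl6, and along the path the bonds change in one stage.

Which partner gives up electrons on the way there? In the calculation, partner A has given up 0.31 e of charge at the transition state, and partner B has taken up 0.31 e of charge at the transition state. What happens at the terminal carbon? Compare C4 with a charge of -0.22 e at the reactant end of the path with C4 with a charge of 0.00 e at the transition state.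

Where between reactant and product does this point lie? The three forming and breaking bonds have made 41% of their change in bond order on average, and this is a central transition state.

That leaves the height of the climb and the place where the step ends. What follows is electronic energy at ωB97M-V/def2-TZVP on geometries from B3LYP-D3(BJ)/def2-SVP in the gas phase, with each barrier counted from the complex of the two partners, wherever nothing else is named. The step has a barrier of 23.8 kcal/mol in electronic energy above the complex of the two partners at ωB97M-V/def2-TZVP//B3LYP-D3(BJ)/def2-SVP in the gas phase. At its close stands a -10.3 kcal/mol reaction energy in electronic energy between the minima at the two ends of the path at ωB97M-V/def2-TZVP//B3LYP-D3(BJ)/def2-SVP in the gas phase.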